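`C1CC(/[CH:4]=[S+:1]/[O-:9])C1.C[C:2]#[C:5]Br`

Notes to self: the ring to hold in mind is the one at the saddle point, five atoms, S1, O9, C2, C5 and C4, and it comes from `C1CC(/[CH:4]=[S+:1]/[O-:9])C1.C[C:2]#[C:5]Br>>C[C:2]1=[C:5](Br)[C@H:4](C2CCC2)[S:1][O:9]1`. Three of those atoms belong to `[O-:9]/[S+:1]=[CH:4]/C1CCC1`. C4 carries one hydrogen and a cyclobutyl group and is double-bonded to S1, and S1 carries O9. As drawn, S1 has a formal plus charge and O9 a formal minus charge. The other two ring atoms belong to `C[C:2]#[C:5]Br`: C2 and C5 are the two ends of a triple bond, with a methyl group on C2 and a bromine on C5.

Now walk round the ring. C4 and O9 are the two ends of a three-atom unit with S1 in the middle, and C2 and C5 span the two-atom unit, so two new bonds close the ring. C4 meets C5, the carbon with the bromine, and O9 meets C2, the carbon with the methyl group. C4-C5 forms and O9-C2 forms in the same step.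

What does each atom look like in `C[C:2]1=[C:5](Br)[C@H:4](C2CCC2)[S:1][O:9]1`? C4 has four single bonds: to its hydrogen, to the cyclobutyl group, to S1 and to C5. It is a stereocentre in the product, drawn with a defined configuration. C4-S1 drops to a single bond. C5-C2, a triple bond in the alkyne, stands as a double bond in the product ring. S1 and O9 carry no formal charge in the product, and the link between them is drawn single on both sides. The cyclobutyl ring, the methyl group and the bromine ride along, and no bond of theirs changes in this step.

So what does it cost to reach that ring?

Each number in a solvent rests on single points at the gas-phase geometries, in electronic energy at B3LYP-D3(BJ)/def2-SVP, and is set against the gas phase; the barrier is counted from the complex of the two partners; up to 0.5 kcal/mol counts as about the same. In the calculation the step has a barrier of 17.8 kcal/mol in the gas phase. The conductor-like model raises the barrier by 1.4 kcal/mol in acetonitrile and raises it by 0.7 kcal/mol in toluene. SMD raises the barrier by 0.4 kcal/mol in acetonitrile and lowers it by 0.2 kcal/mol in toluene: both count as about the same as in the gas phase. Between the conductor-like model and SMD the barrier differs most for acetonitrile: by 1.0 kcal/mol, SMD's being the lower. By charge is meant the IAO charge. The labelled atoms are C4, S1 and O9 of the one partner and C2 and C5 of the alkyne: at them C4-C5 and O9-C2 form, C4-S1 drops to a single bond and C5-C2 becomes a double bond. Signs aside, the labelled atoms bear 0.31 e less charge at the transition state than at the reactant end of the path. Of every 100 steps computed alike whose labelled atoms bear over 0.10 e less charge, signs aside, at the transition state, acetonitrile in the conductor-like model lowers the barrier in 31, leaves it about the same in 35 and raises it in 34: this step is one of the 34 with the higher barrier; in SMD acetonitrile leaves this step's barrier about the same. This step's gas-phase barrier is better taken from ωB97M-V/def2-TZVP, which on the same geometries gives 25.0 kcal/mol.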